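`C[C:5]1=[NH+:7][N-:1]C[C@@H:4]1[C:3](=O)O`

Look at the ring of five reacting atoms at the transition state: N1, C3, C4, C5 and N7 are the atoms whose bonds change. The starting molecule is `C[C:5]1=[NH+:7][N-:1]C[C@@H:4]1[C:3](=O)O`, a five-membered ring that carries a carboxylic acid group on C4. The product is `C[C:5]1=[CH:4]C[N:1]([C:3](=O)O)[NH:7]1`, where that same group stands on N1. What has to happen? N1-C3 forms. C3-C4 breaks. C5-C4 rises to a double bond, and N7-C5 drops to a single bond. The formal charges drawn on N7 and N1 are absent in the product as drawn.

How high is the climb, and how long does a molecule wait before going over the barrier? An energy needs a convention: unless something else is named, an energy here is a free energy (low modes after Grimme, 1 M) at ωB97M-V/def2-TZVP on geometries from B3LYP-D3(BJ)/def2-SVP in the gas phase, and a barrier is counted from the minimum at the reactant end of the path. For this shift of the acid group the calculation finds a barrier of 30.2 kcal/mol in free energy (low modes after Grimme, 1 M) above the minimum at the reactant end of the path at ωB97M-V/def2-TZVP//B3LYP-D3(BJ)/def2-SVP in the gas phase.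

What is a rate constant here? It is what transition state theory gives for such a barrier at one temperature, for the gas phase. And a half-life? It is the time after which half of the starting molecules are left at that rate constant.

Now the numbers. The theory returns an Eyring rate constant of 4.4 x 10^-10 s-1 at 298.15 K (25 °C), from the free energy (low modes after Grimme, 1 M) barrier carried to that temperature. That yields a half-life of 49.8 y at 298.15 K (25 °C), from the free energy (low modes after Grimme, 1 M) barrier carried to that temperature. Such a time is longer than a working life. At the other temperature you get an Eyring rate constant of 8.6 x 10^-5 s-1 at 393 K (120 °C), from the free energy (low modes after Grimme, 1 M) barrier carried to that temperature, and with it a half-life of 2.2 h at 393 K (120 °C), from the free energy (low modes after Grimme, 1 M) barrier carried to that temperature. That is a time measured in hours. How firmly may you lean on these figures? None of these times is sharper than the barrier behind it, and a barrier at this level may be off by 3 to 5 kcal/mol, which at room temperature is a factor of about 160 to 4,600 in rate.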